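`C/[N+:7]([CH2-:5])=[CH:9]/[C:2](C)=O.CO[CH:6]=[CH2:3]`

The bonds to be made are C9-C3 and C5-C6, in the reaction as drawn: `C/[N+:7]([CH2-:5])=[CH:9]/[C:2](C)=O.CO[CH:6]=[CH2:3]>>CO[C@@H:6]1[CH2:5][N:7](C)[C@H:9]([C:2](C)=O)[CH2:3]1`. Nothing in the drawing breaks outright, and C3-C6 and N7-C9 each drop to a single bond. The step drawn here, read from left to right, is a 1,3-dipolar cycloaddition of an azomethine ylide to an alkene.

Take the partners one at a time. In `C/[N+:7]([CH2-:5])=[CH:9]/[C:2](C)=O` the chain runs from the methylene end C5 through N7 to C9, and N7 also carries a methyl group. The formal negative charge stands on C5 and the formal positive charge on N7. C9 holds one hydrogen and is joined to C2, the carbon of an acetyl group. In `CO[CH:6]=[CH2:3]` a methoxy group stands on C6, and C3 is the bare methylene end of the double bond.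

So C5 is to bond to the carbon that bears the methoxy group, and C9 to the bare methylene end. C5 and C9 are both attached to N7, and C3 and C6 are attached to each other, so a ring closes. The product `CO[C@H]1C[C@@H](C(C)=O)N(C)C1` holds a five-membered ring, with the methyl group on its nitrogen, the acetyl group on a carbon next to that nitrogen, and the methoxy group on a ring carbon not bonded to the nitrogen.

Three things are open: where on the path the transition state lies, how high the barrier stands, and how the bonds C9-C3 and C5-C6 look at that point. The transition state in the calculation is exo, with methoxy as the reference group, and has the acetyl carbonyl group s-cis to the N7-C9 bond. The path runs in one stage. The level is B3LYP-D3(BJ)/def2-SVP in the gas phase, the energies are given in electronic energy and a barrier is counted from the complex of the two partners, unless something else is named. Bond orders are Wiberg bond orders in the IAO basis and charges are IAO charges.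

Where on the path does the transition state lie? 43% of the stretch of the path in which the bonds change lies before the transition state. The atoms to watch there are C9, C3, C5 and C6: once 43% of the stretch of the path in which the bonds change lies behind, the electronic energy at B3LYP-D3(BJ)/def2-SVP in the gas phase has come to 13.4 kcal/mol above the complex of the two partners; C9-C3 measures 2.43 Å (bond order 0.28), C5-C6 measures 2.12 Å (0.43).

How high is the barrier? The calculation gives a barrier of 13.4 kcal/mol at B3LYP-D3(BJ)/def2-SVP in the gas phase, in electronic energy, above the complex of the two partners. Right beside it stands a barrier of 16.0 kcal/mol at ωB97M-V/def2-TZVP//B3LYP-D3(BJ)/def2-SVP in the gas phase, in electronic energy, above the complex of the two partners.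

How far have the two forming bonds come at the transition state? At the transition state the two forming bonds stand, on average, at 36% of their change in bond order; under 40% counts as early and over 60% as late, so it is early; the per cent of the stretch measures something else, the place on the way.

Once more the eye goes to C9-C3 and C5-C6, the two links of the new ring: once 96% of the stretch of the path in which the bonds change lies behind, the electronic energy at B3LYP-D3(BJ)/def2-SVP in the gas phase has come to 19.7 kcal/mol below the complex of the two partners; C9-C3 measures 1.79 Å (bond order 0.85), C5-C6 measures 1.58 Å (0.94). From the point at 96% of that stretch the energy has 11.3 kcal/mol yet to fall to the minimum at the product end of the path. The step has a reaction energy of -31.0 kcal/mol at B3LYP-D3(BJ)/def2-SVP in the gas phase, in electronic energy, between the minima at the two ends of the path. With the geometries unchanged, a better level, ωB97M-V/def2-TZVP, gives this step a reaction energy of -39.5 kcal/mol.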